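`[Cl:1][C:4][Cl:8].CC[C:6]#[C:2]Cl`

Two new bonds to track, C4-C6 and C4-C2, in this step: `[Cl:1][C:4][Cl:8].CC[C:6]#[C:2]Cl>>CC[C:6]1=[C:2](Cl)[C@:4]1([Cl:1])[Cl:8]`. The step drawn here, read from left to right, is an addition of a singlet carbene to an alkyne (a cyclopropene forms). The left side is two molecules: the carbene, whose carbon is C4, and the alkyne, whose triple bond joins C6 and C2. The right side is one molecule, the cyclopropene. Both new bonds start from C4, which has two bonds in the carbene and four in the product. Substituents at the reacting atoms: the chlorines Cl1 and Cl8 on C4, an ethyl group on C6, a chlorine on C2. The two alkyne carbons bear unlike groups, so the new bonds C4-C6 and C4-C2 end at unlike atoms. The carbene brings one carbon and the alkyne brings two, and these three make up the three-membered ring of the product. Nothing breaks as drawn: the link between C6 and C2 is a triple bond in the alkyne and a double bond in the ring. Energies, geometries and harmonic frequencies alike come from B3LYP-D3(BJ)/def2-SVP, gas phase; each reaction energy is the difference between the separate, relaxed molecules of the two sides: what the product side has, less what the reactant side has; throughout this class two molecules become one; free energies are for ideal gases at 298.15 K, each species at 1 atm. This step has an electronic reaction energy of -76.6 kcal/mol; in free energy it stands at -61.4 kcal/mol: a correction of +15.2 kcal/mol. Two molecules end as one, so free motion has turned into vibration: the entropy term alone comes to +12.4 kcal/mol; the remaining +2.8 kcal/mol of the correction comes from zero-point energy and thermal enthalpy. For the 22,021 computed steps of whatever class in which two molecules become one, the largest with 28 non-hydrogen atoms, around a median of +18.1 kcal/mol, four in five of the corrections lie from +16.1 kcal/mol to +19.7 kcal/mol; without a class to go by, the estimate is the electronic reaction energy plus 18.1 kcal/mol, give or take 2.0 kcal/mol. The margin is too narrow for some kinds of joining, though, whose correction is only about 15 kcal/mol. The 239 steps counted for this class have their median correction at +16.0 kcal/mol, and four in five of the corrections lie between +15.2 kcal/mol and +16.9 kcal/mol; the step told here stands at the lower end of that range. For a further step of the class: add 16.0 kcal/mol to its electronic reaction energy to obtain the one in free energy; margin 0.9 kcal/mol (how far that range reaches from its median); neither margin says how accurate a reaction energy is at this level: each measures the spread of the correction. On this step, by the count of molecules alone, -76.6 kcal/mol plus 18.1 kcal/mol gives -58.5 kcal/mol, 2.9 kcal/mol from the computed -61.4 kcal/mol: outside the count's margin of 2.0 kcal/mol. The class's rule on this step: -76.6 kcal/mol plus 16.0 kcal/mol gives -60.6 kcal/mol, 0.8 kcal/mol from the computed -61.4 kcal/mol, inside the class's margin of 0.9 kcal/mol; the nearer estimate is the class's.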